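Here is what I have in front of me: `COC(=O)[C:4]#[N+:6][O-:7].c1coc([CH:9]=[S:8])n1>>COC(=O)[C:4]1=[N:6][O:7][C@H:9](c2ncco2)[S:8]1`. I read the groups first. C4 carries the ester group and is triple-bonded to N6. N6 carries the positive charge, and O7, bonded to it, carries the negative charge. On the other side, C9 has one hydrogen and an oxazole ring, attached through the ring carbon between the oxygen and the nitrogen. C9 is double-bonded to S8. So the reacting ends are plain to see: C4 and O7 on one partner, S8 and C9 on the other.

I pair them as drawn. C4-S8 is a new bond. O7-C9 is a new bond. That makes two bonds that form. S8-C9 drops to a single bond. In the product, C4-N6 is drawn as a double bond, and C4, N6, O7, C9 and S8 all stand in one ring. S8 is bonded to C4 and C9. O7 is bonded to N6 and C9. The ester group stays on C4, and the oxazole ring stays on C9. The charges on N6 and O7 are gone from the drawing.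

As drawn, from left to right, this step is a 1,3-dipolar cycloaddition of a nitrile oxide to a thiocarbonyl group.

Two things stay open for me: where the transition state lies on the path, and in what order the two new bonds change. I fix my terms now. For the numbers, unless the sentence names something else, read every energy as electronic energy at B3LYP-D3(BJ)/def2-SVP in the gas phase and every barrier as measured from the complex of the two partners. By bond order is meant the Wiberg bond order in the IAO basis.

I take C4-S8 and O7-C9 as my two gauges. The point at 2% of the stretch of the path in which the bonds change has an electronic energy at B3LYP-D3(BJ)/def2-SVP in the gas phase of 4.2 kcal/mol above the complex of the two partners, with 2.78 Å for C4-S8 (bond order 0.07), 2.83 Å for O7-C9 (0.04).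

Where does the transition state lie? 32% of the stretch of the path in which the bonds change lies before the transition state. How high is that saddle point? The calculation finds a 6.9 kcal/mol barrier at B3LYP-D3(BJ)/def2-SVP in the gas phase, in electronic energy, above the complex of the two partners, and next to it stands a 9.0 kcal/mol barrier at ωB97M-V/def2-TZVP//B3LYP-D3(BJ)/def2-SVP in the gas phase, in electronic energy, above the complex of the two partners. How early or late is it? Early or late is judged here by the bond orders: on average the two forming bonds have come 22% of their way at the transition state (early under 40%, late over 60%), which makes it early; the place on the way, in per cent of the stretch, is a second measure.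

Now the order. Do C4-S8 and O7-C9 change together or one after the other? Along the path C4-S8 changes before O7-C9. Along the path the bonds change in one stage. At what place in the stretch does each of them reach its midpoint? C4-S8 is half changed at 45% of the stretch of the path in which the bonds change, and O7-C9 is half changed at 72% of that stretch.

Back to C4-S8 and O7-C9 once more. The point at 99% of the stretch of the path in which the bonds change has an electronic energy at B3LYP-D3(BJ)/def2-SVP in the gas phase of 23.2 kcal/mol below the complex of the two partners, with 1.81 Å for C4-S8 (bond order 1.00), 1.56 Å for O7-C9 (0.83). The path goes on beyond the point at 99% of that stretch: the energy there is still 4.0 kcal/mol above the minimum at the product end of the path. The step as a whole has a reaction energy of -27.2 kcal/mol at B3LYP-D3(BJ)/def2-SVP in the gas phase, in electronic energy, between the minima at the two ends of the path. On the same geometries the more reliable ωB97M-V/def2-TZVP gives this step a reaction energy of -39.3 kcal/mol.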